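At what point of its path does the saddle point of the step `COC[C:9]1([C:8](=O)[N:2]=[N+:3]=[N-:6])CC1>>COC[C:9]1([N:2]=[C:8]=O)CC1.[N:3]#[N:6]` lie, and where does that point stand among the steps of its class?

The reactant `COC[C:9]1([C:8](=O)[N:2]=[N+:3]=[N-:6])CC1` has its reacting carbon C9 in a cyclopropane ring. C9 is joined to four carbons: the two methylene carbons of that ring, the methylene end of a methoxymethyl group, and the carbonyl carbon C8. The ether oxygen of the methoxymethyl group stands one carbon away from C9. C8 bears a doubly bonded oxygen and the nitrogen N2, so the reactant is an acyl azide. The azide chain runs from C8 through N2 and N3 to N6. N2 is doubly bonded to N3, N3 is doubly bonded to N6, N3 carries a formal positive charge and N6 a formal negative one. C9, C8 and the three nitrogens of the chain all stand free of hydrogen.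

As drawn, from left to right, this step is a Curtius rearrangement.

The account of the step goes by the labels. C9-N2 forms, a new bond between the ring carbon and the nitrogen that stands on the carbonyl carbon. C9-C8 breaks, and the ring carbon parts from the carbonyl carbon. N2-N3 breaks, and the azide chain comes apart between its inner two nitrogens. C8-N2 rises to a double bond, and C8 keeps its oxygen. C8 then stands between N2 and that oxygen, in the isocyanate group of `COC[C:9]1([N:2]=[C:8]=O)CC1`. N3 and N6 depart as the second product, dinitrogen `N#N`, and the bond between them is drawn as a triple bond there. The formal charges of the reactant are gone from both products.

Around C9 the drawn change is one of partners. The cyclopropane ring and the methoxymethyl group stay on C9 in the product, and N2 stands where C8 stood. One reactant gives two products, two bonds break and one bond forms. These three bonds, C9-N2, C9-C8 and N2-N3, are the ones to follow along the path from the reactant end to the product end.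

How far a bond has come means the share that it has made of its change in Wiberg bond order between the path's two ends; energies are electronic, at B3LYP-D3(BJ)/def2-SVP, in the gas phase, counted from the minimum at the reactant end of the path. This step's barrier is 39.8 kcal/mol and its reaction energy -43.0 kcal/mol. The saddle point in numbers: C9-N2 2.17 Å (bond order 0.17), C9-C8 1.57 Å (bond order 0.78) and N2-N3 1.81 Å (bond order 0.46). There the three forming and breaking bonds have come 36% of their way on the mean; in its class, 165 steps computed alike, the median is 35% and eight of ten lie between 33% and 36%: this step lies at the upper edge of that span, within a point of its end. Of these steps the half with a reaction energy of -47.7 kcal/mol or under has its saddle points at a median of 35%, the other half at 35%: within a point of each other: in this class the two halves do not part; this step is of the less downhill half. Its class beside two others computed alike, in the order of their median reaction energies; each gives that median and the median of how far the bonds have come at the saddle points: this step's class, 165 steps: -47.7 kcal/mol, 35%; a hetero-Diels-Alder reaction of a diene with a heterodienophile, 614 steps: -15.4 kcal/mol, 43%; a loss of dihydrogen from a cyclohexa-1,4-diene to an arene, 45 steps: -3.4 kcal/mol, 47%. A next step of this step's class has 2 points to allow for around the class's median: eight of ten or more of its steps keep within that. With the geometries unchanged, a better level, ωB97M-V/def2-TZVP, gives this step a barrier of 31.2 kcal/mol and a reaction energy of -51.0 kcal/mol. At ωB97M-V/def2-TZVP the median reaction energy for this step's class would be about -56 kcal/mol in place of -47.7 kcal/mol.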